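Notes to self on a pair that differs in one group. Reading the drawings first: in `C[CH:1]([C:7]#N)/[C:3](O)=[N:4]/N>>C/[CH:1]=[C:3](/O)[N:4](N)[C:7]#N` the cyano carbon C7 sits on C1, C1 is bonded to C3, and C3 carries a hydroxyl group and a double bond to N4, which in turn carries an amino group. In the product C7 sits on N4. Two bonds change as drawn: C1-C7 breaks and N4-C7 forms. Beside that, C1-C3 rises to a double bond and C3-N4 drops to a single bond. The reacting atoms C1, C3, N4 and C7 make a ring of four atoms at the transition state.

The one change: C1 carries a methyl group in `C[CH:1]([C:7]#N)/[C:3](O)=[N:4]/N` and a hydrogen in its place in `N#[C:7][CH2:1]/[C:3](O)=[N:4]/N`. The varied group therefore sits directly on an atom that gives up a bond, and on one partner of the new double bond. It is two bonds away from N4, the atom that receives the cyano group.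

Questions to keep open. What does the methyl group do to the barrier? Does the breaking bond at C1 look different at the saddle point? Does the charge on C1 respond? Does the product side shift?

Conventions before any energy: the level is B3LYP-D3/TZVP in the gas phase and the energies are given in electronic energy, unless something else is named; a barrier is counted from the reactant as the data set optimised it on its own. The energies are the RGD1 data set's own, at B3LYP-D3/TZVP; the set assigned each saddle point to its reaction with a trained classifier and reports no path followed from any of them at a DFT level; bond orders and charges are ours, at B3LYP-D3(BJ)/def2-SVP on the data set's geometries.

For the barrier, the calculation gives this answer: from the hydrogen member to the methyl member the barrier in electronic energy at B3LYP-D3/TZVP in the gas phase (above the reactant as the data set optimised it on its own) goes up by 1.1 kcal/mol, from 65.5 kcal/mol to 66.6 kcal/mol.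

Now the transition states, side by side. For the bookkeeping, bond orders are Wiberg bond orders in the IAO basis and charges are IAO charges, at B3LYP-D3(BJ)/def2-SVP on the data set's geometries. The methyl group stands on C1. The bond to ask about next is C1-C7, then its counterpart N4-C7, and then the atoms C7 and N4 that the group does not touch. According to the calculation, the two members are about the same in the share of its change in bond order that N4-C7 has made, the share of its change in bond order that C1-C7 has made, the charge on C7 and the charge on N4, all at the transition state.

That leaves C1 itself, the carbon that bears the varied group. What charge sits there in each member? In the calculation, the charge on C1 at the transition state of the methyl member, -0.28 e, is more positive than that at the transition state of the hydrogen member, -0.44 e.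

Where does each saddle point stand between its two sides? The calculation finds that the transition state is late in both members.

Finally the product side, where C1 is one carbon of the new double bond and the methyl group sits on that alkene carbon. Does that show in the reaction energy? By the calculation, the reaction energy in electronic energy at B3LYP-D3/TZVP in the gas phase (between the molecules of the two sides, each as the data set optimised it on its own) for the hydrogen member, 22.3 kcal/mol, and that for the methyl member, 22.6 kcal/mol, are about the same.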